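`C[C:3](C)=[C:8]=O.C[C:2](C)=[C:4]=O`

Let's begin with what the forecaster could see and what it could not. It had the two structures, the labelled atoms, the list of bonds that change, the level and the medium. It had no energy, no length and no charge from the calculation.

As drawn, from left to right, this step is a [2+2] cycloaddition of two ketenes to a cyclobutane-1,3-dione.

Partner A is `CC(C)=C=O`, which bears C3 and C8, and partner B is `CC(C)=C=O`, which bears C2 and C4.

What can you read off those drawings? In partner A, C3 carries two methyl groups and is doubly bonded to C8, and C8 is doubly bonded to oxygen. Partner B has the same layout, with C2 in the place of C3 and C4 in the place of C8. Two bonds form, C3-C4 and C8-C2. The drawn double bonds C3-C8 and C2-C4 each drop to a single bond. The product is a four-membered ring carrying two carbonyl groups and four methyl groups. Its ring runs C3, C8, C2, C4.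

What should you make of these structures if you have nothing else? The forecaster reasoned that each carbon bearing oxygen would be the electrophilic end of its molecule. It expected the methyl-bearing carbon to be the nucleophilic end. The forecaster thought that each new bond would join a nucleophilic carbon to an electrophilic one. It expected one concerted step, with one bond largely formed and the other still open. C3-C4 should be the advanced bond, at a distance close to bonding. C8-C2 should still be a long contact at that point. The forecaster concluded that one advanced bond and one barely started bond would place the transition state midway along the path.

And the height of the climb? The methyl groups should help by making the terminal carbon a stronger nucleophile. Bringing two pairs of methyl groups into a four-membered ring should add to the barrier. The forecaster judged that these two effects would settle the barrier at one definite figure.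

Now to the calculation, and to the geometry. For scale, the finished ring has C3-C4 measuring 1.55 Å at the product end of the path, and the optimised saddle point has C3-C4 measuring 1.68 Å at the transition state. The forecast of 2.05 Å for C3-C4 came out 0.37 Å too long.

What about the other contact? The saddle point has C8-C2 measuring 2.69 Å. The forecast of 2.75 Å for C8-C2 came out 0.06 Å too long, which counts as a hit.

How far have the bonds come in electronic terms? The bond orders are of Wiberg's kind, in the IAO basis and the charges are IAO charges, at B3LYP-D3(BJ)/def2-SVP. The computed structure carries a bond order of 0.70 for C3-C4 at the transition state and a bond order of 0.12 for C8-C2. The two bonds of the old ketene units stand at a bond order of 1.18 for C3-C8 and a bond order of 1.45 for C2-C4. C3-C4 stands at 77% of its change in bond order, and C8-C2 stands at 14% of its change in bond order. The two forming bonds have made 45% of their change in bond order on average. The blind forecast that the transition state would be central holds: this is a central transition state.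

Where has the charge gone? Partner A has given up 0.42 e of charge at the transition state, and partner B has taken up 0.42 e of charge at the transition state. At one end of C3-C4, the path runs from -0.18 e on C3 at the reactant end of the path to -0.06 e on C3 at the transition state. At the other end it runs from 0.40 e on C4 at the reactant end of the path to 0.26 e on C4 at the transition state. One end of C8-C2 runs from 0.40 e on C8 at the reactant end of the path to 0.50 e on C8 at the transition state. Its other end runs from -0.18 e on C2 at the reactant end of the path to -0.15 e on C2 at the transition state.

From here on you need energies. What follows is electronic energy at ωB97M-V/def2-TZVP on geometries from B3LYP-D3(BJ)/def2-SVP in the gas phase wherever nothing else is named, with each barrier counted from the separated molecules. What does it cost to bend each molecule into its saddle-point shape? Partner A needs 16.7 kcal/mol of electronic energy to distort partner A into its transition-state shape at B3LYP-D3(BJ)/def2-SVP in the gas phase. Partner B needs 36.6 kcal/mol of electronic energy to distort partner B into its transition-state shape at B3LYP-D3(BJ)/def2-SVP in the gas phase. Against that cost the calculation sets an electronic interaction energy of -38.5 kcal/mol between the two distorted partners at the transition state at B3LYP-D3(BJ)/def2-SVP in the gas phase.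

And the frontier orbitals? The gap from the HOMO of partner A to the LUMO of partner B at B3LYP-D3(BJ)/def2-SVP, 5.1 eV, and the gap from the HOMO of partner B to the LUMO of partner A at B3LYP-D3(BJ)/def2-SVP, 5.1 eV, are about the same.

What does the whole step come to? The two sides differ by a -34.1 kcal/mol reaction energy in electronic energy between the separate, relaxed molecules of the two sides at ωB97M-V/def2-TZVP//B3LYP-D3(BJ)/def2-SVP in the gas phase.

So how high is the climb? The barrier in electronic energy above the separated molecules in the gas phase, always with the saddle point and the minima on both sides as optimised at B3LYP-D3(BJ)/def2-SVP, comes to 14.9 kcal/mol at B3LYP-D3(BJ)/def2-SVP, 22.5 kcal/mol at B3LYP/6-31G(d), 19.5 kcal/mol at M06-2X/def2-TZVP, 18.6 kcal/mol at ωB97X-D/6-311+G(d,p) and 18.6 kcal/mol at ωB97M-V/def2-TZVP. The blind forecast of 28.0 kcal/mol for the barrier in electronic energy above the separated molecules at ωB97M-V/def2-TZVP//B3LYP-D3(BJ)/def2-SVP in the gas phase came out 9.4 kcal/mol too high.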